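How high a barrier stands in this one step between the substrate and the chloromethane? Here is the step as drawn: `O(c1cc(OC)c2[c:8](c(-c3ccccc3)cnc2c1)[O-:4])C.[CH3:6][Cl:3]>>c1ccc(cc1)-c1[c:8]([O:4][CH3:6])c2c(cc(OC)cc2nc1)OC.[Cl-:3]`. In kind, the step is a substitution of halide by an aryloxide.

Take the left side. The substrate carries its formal negative charge on O4, and O4 sits on the ring carbon C8. The chloromethane is a single carbon, C6, with three hydrogens and Cl3 on it. One neighbour of C8 in the ring bears a phenyl group; the other is a ring-fusion carbon, and the next ring carbon beyond that one bears a methoxy group. Now the right side. O4 bears a methyl group and Cl3 stands alone as chloride. So O4-C6 forms and C6-Cl3 breaks.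

Three questions are open. How long are these two bonds at the saddle point? How far has each changed there? Which partner gives electrons to the other?

For comparison, the calculation gives C6-Cl3 measuring 1.80 Å at the path's reactant end and O4-C6 at 1.44 Å at the end of the path. The structure between them shows 1.93 Å for O4-C6 and 2.32 Å for C6-Cl3 at the saddle point.

Now the extent of change. For this, GFN2-xTB gave charges and Wiberg bond orders. The forming bond has a bond order of 0.42 for O4-C6 at the transition state, and the breaking one has a bond order of 0.44 for C6-Cl3. The link between O4 and C8 is drawn as a single bond on both sides. The calculation also has a bond order of 1.35 for C8-O4.

On the electrons, the substrate has given up charge at the transition state, and the chloromethane has taken up charge at the transition state.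

That leaves the height of the step. OrbMol v2 (a neural network potential) gave both geometries and energies. For the energies, barriers start from the complex of both partners, in gas-phase electronic energy, unless said otherwise. The step has a barrier of 19.6 kcal/mol. The path was traced from a single initial conformer. The potential was built to copy ωB97M-V in def2-TZVPD.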